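`O=[N+]([O-])c1ccccc1[C:4]1=[CH:9][C:2](=[O:7])[C:8](=[O:1])[O:3]1`

Take the bonds O3-C8 and C8-C2, the two that have to break, and find them in this reaction: `O=[N+]([O-])c1ccccc1[C:4]1=[CH:9][C:2](=[O:7])[C:8](=[O:1])[O:3]1>>O=[N+]([O-])c1ccccc1[C:4]([CH:9]=[C:2]=[O:7])=[O:3].[C-:8]#[O+:1]`. As drawn, from left to right, this step is a loss of carbon monoxide from a furan-2,3-dione to an alpha-oxoketene.

What do you see on the left? You see one molecule, built on a five-membered ring that carries two neighbouring carbonyl groups and one aryl group. Now read the ring by its labels. C4 bears the aryl group, has a double bond to C9 and a single bond to the ring oxygen O3. C9 bears one hydrogen and is joined to C2. C2 holds O7 by a double bond and is joined to C8. C8 holds O1 by a double bond and is joined to O3. And what is the aryl group? It is a benzene ring with a nitro group on the carbon next to the one that holds C4.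

What do you see on the right? You see two molecules. One is carbon monoxide, made of C8 and O1: C8-O1, double on the left, is a triple bond here, with a formal negative charge on C8 and a formal positive charge on O1. The other is an open chain that holds the aryl group on C4.

Which bonds are new, then? Between atoms that were apart, you will find none. Within the chain, O3-C4 rises to a double bond, C9-C4 drops to a single bond, and C2-C9 rises to a double bond. C2 now has two double bonds, one to C9 and one to O7.

The comparison is of electronic energies in the gas phase; by reaction energy is meant the difference between the separate, relaxed molecules of the two sides; both levels are run on one set of geometries, from B3LYP-D3(BJ)/def2-SVP. This step's reaction energy is 20.3 kcal/mol at B3LYP-D3(BJ)/def2-SVP and 12.5 kcal/mol at ωB97M-V/def2-TZVP: the reaction energy shifts by -7.8 kcal/mol. In this class, with 350 steps counted, the median shift is -8.0 kcal/mol and eight of ten fall between -8.7 kcal/mol and -6.3 kcal/mol; among those counted, this step lies inside that span. Given a further step of the class, the estimate of the reaction energy at ωB97M-V/def2-TZVP is the value at B3LYP-D3(BJ)/def2-SVP less 8.0 kcal/mol, usually to within 1.7 kcal/mol, as far as that span reaches from the median; the margin is on the shift between the two levels alone, not on how accurate either level is. This step by the rule: 20.3 kcal/mol less 8.0 kcal/mol comes to 12.3 kcal/mol; the calculation at ωB97M-V/def2-TZVP has 12.5 kcal/mol; the difference, 0.2 kcal/mol, is inside the margin.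

How often such an estimate holds was counted on some computed cases of the class; for further cases it may hold less often.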